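Before any energy, what is actually drawn on and next to the reacting atoms? The step as written is `C/[N+:1]([O-:3])=[CH:4]/C1CC1.c1coc(C[C:2]#[CH:9])n1>>C[N:1]1[O:3][CH:9]=[C:2](Cc2ncco2)[C@H:4]1C1CC1`. C4 carries a cyclopropyl ring and one hydrogen and is double-bonded to N1, which bears a methyl group and O3. O3 carries the negative charge and N1 the positive one. On the other partner, C9 is the terminal alkyne carbon with its hydrogen, and C2 bears a methylene group joined to an oxazole ring. Two bonds form, C4-C2 and O3-C9, and a ring of five atoms closes through N1, O3, C9, C2 and C4. C4-N1 drops to a single bond, and C2-C9 goes from triple to double.

As drawn, from left to right, this step is a 1,3-dipolar cycloaddition of a nitrone to an alkyne.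

What could be inferred from the drawing alone? The forecaster reasoned that the methylene would keep the oxazole ring out of conjugation with the triple bond. It reasoned that the substituent would act like a plain alkyl group. The forecaster judged neither partner activated, and it expected an ordinary frontier-orbital gap. Bond formation at the substituted carbon C2 was expected to raise the barrier. The forecaster reasoned that two pi bonds would give way to two sigma bonds, and it expected a strongly exothermic step. An alkyne was expected to release more energy here than an alkene would.

So how high is the barrier, and in what kind of energy? Unless the sentence names something else, read every energy as electronic energy at ωB97M-V/def2-TZVP on geometries from B3LYP-D3(BJ)/def2-SVP in the gas phase and every barrier as measured from the separated molecules. The calculation arrives at an 11.2 kcal/mol barrier in electronic energy above the separated molecules at ωB97M-V/def2-TZVP//B3LYP-D3(BJ)/def2-SVP in the gas phase. The blind forecast of 15.5 kcal/mol for the barrier in electronic energy above the separated molecules at ωB97M-V/def2-TZVP//B3LYP-D3(BJ)/def2-SVP in the gas phase turned out 4.3 kcal/mol too high.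

Is a bare electronic energy enough? The next thing to know is the zero-point energy, and with it the step has a 12.7 kcal/mol barrier in electronic energy with zero-point energy above the separated molecules at ωB97M-V/def2-TZVP//B3LYP-D3(BJ)/def2-SVP in the gas phase. Next comes a 12.0 kcal/mol barrier in enthalpy above the separated molecules at ωB97M-V/def2-TZVP//B3LYP-D3(BJ)/def2-SVP in the gas phase.

The free energy of activation is the free-energy gap between the transition state and the starting point of the count, the quantity that governs the rate of the step. For this saddle point the harmonic treatment yields a 26.7 kcal/mol barrier in free energy (harmonic, 1 atm) above the separated molecules at ωB97M-V/def2-TZVP//B3LYP-D3(BJ)/def2-SVP in the gas phase. What of the low modes? Here the count stands at a 27.0 kcal/mol barrier in free energy (low modes after Grimme, 1 atm) above the separated molecules at ωB97M-V/def2-TZVP//B3LYP-D3(BJ)/def2-SVP in the gas phase. Does the standard state move it? One answer is a 24.8 kcal/mol barrier in free energy (harmonic, 1 M) above the separated molecules at ωB97M-V/def2-TZVP//B3LYP-D3(BJ)/def2-SVP in the gas phase. Its companion is a 25.1 kcal/mol barrier in free energy (low modes after Grimme, 1 M) above the separated molecules at ωB97M-V/def2-TZVP//B3LYP-D3(BJ)/def2-SVP in the gas phase.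

From where, though, should the count begin? The two partners also form a complex at the reactant end of the path, a starting point of its own. From that minimum the step has a 20.1 kcal/mol barrier in electronic energy above the complex of the two partners at ωB97M-V/def2-TZVP//B3LYP-D3(BJ)/def2-SVP in the gas phase. The free-energy counterpart is a 23.0 kcal/mol barrier in free energy (harmonic, 1 atm) above the complex of the two partners at ωB97M-V/def2-TZVP//B3LYP-D3(BJ)/def2-SVP in the gas phase.

Where does the step lead? The calculation finds a reaction energy of -51.2 kcal/mol in electronic energy between the separate, relaxed molecules of the two sides at ωB97M-V/def2-TZVP//B3LYP-D3(BJ)/def2-SVP in the gas phase. The blind forecast of -45.0 kcal/mol for the reaction energy in electronic energy between the separate, relaxed molecules of the two sides at ωB97M-V/def2-TZVP//B3LYP-D3(BJ)/def2-SVP in the gas phase turned out 6.2 kcal/mol too high. The path has a reaction energy of -42.2 kcal/mol in electronic energy between the minima at the two ends of the path at ωB97M-V/def2-TZVP//B3LYP-D3(BJ)/def2-SVP in the gas phase. The same path also has a reaction energy of -40.1 kcal/mol in electronic energy between the minima at the two ends of the path at B3LYP-D3(BJ)/def2-SVP in the gas phase.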